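`C[C:8]#[N+:7][O-:1].C[C:5](F)=[CH2:9]`

Let us draw the ring in which the bonds change: O1, N7, C8, C5 and C9, the five reacting atoms that close up at the saddle point. Three of them come from `C[C:8]#[N+:7][O-:1]`, where C8 carries a methyl group and a triple bond to N7, and N7 carries O1. The other two come from `C[C:5](F)=[CH2:9]`, where C5 bears a methyl group and a fluorine and C9 is the methylene end.

We read the changes off the drawing. C8-C5 forms and O1-C9 forms. C8-N7 drops to a double bond, and C5-C9 drops to a single bond. What we get is `C[C:8]1=[N:7][O:1][CH2:9][C@@:5]1(C)F`, with the fluorine and the methyl group both on C5, next to C8, and the methylene C9 bound to O1.

The saddle point and the minima on both sides are optimised at B3LYP-D3(BJ)/def2-SVP in the gas phase. Every other level we have is a single point on those geometries. That leaves us with plain questions at the board. How high is the barrier of this step? What does the number do when we keep the geometries and change the basis set? What does it do when we keep the basis set and change to the other level's functional?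

Here we fix the convention for the board: energies are given in electronic energy at B3LYP-D3(BJ)/def2-SVP in the gas phase, unless something else is named, and a barrier is counted from the separated molecules.

We take the shifts and then the barriers, beginning with the change of basis set. Set against B3LYP-D3(BJ)/def2-SVP, B3LYP-D3(BJ)/def2-TZVP//B3LYP-D3(BJ)/def2-SVP raises the barrier, counted from the separated molecules, by 2.6 kcal/mol, both in electronic energy in the gas phase. Next comes the other single point. Set against B3LYP-D3(BJ)/def2-SVP, PBE0-D3(BJ)/def2-SVP//B3LYP-D3(BJ)/def2-SVP moves the barrier, counted from the separated molecules, by 0.4 kcal/mol, which counts as about the same, both in electronic energy in the gas phase.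

Now we write the barriers themselves beside the ring, in the same order of levels. For the geometry's own level, the computed result is a barrier in electronic energy above the separated molecules at B3LYP-D3(BJ)/def2-SVP in the gas phase that comes to 15.2 kcal/mol. The first single point yields a barrier in electronic energy above the separated molecules at B3LYP-D3(BJ)/def2-TZVP//B3LYP-D3(BJ)/def2-SVP in the gas phase that comes to 17.8 kcal/mol. The second single point yields a barrier in electronic energy above the separated molecules at PBE0-D3(BJ)/def2-SVP//B3LYP-D3(BJ)/def2-SVP in the gas phase that comes to 15.6 kcal/mol.

The reaction energies get a corner of the board to themselves. What separates the two sides of the step? At the geometry's own level we have a -39.3 kcal/mol reaction energy in electronic energy between the separate, relaxed molecules of the two sides at B3LYP-D3(BJ)/def2-SVP in the gas phase. After it we note a -35.8 kcal/mol reaction energy in electronic energy between the separate, relaxed molecules of the two sides at B3LYP-D3(BJ)/def2-TZVP//B3LYP-D3(BJ)/def2-SVP in the gas phase. The remaining entry is a -45.1 kcal/mol reaction energy in electronic energy between the separate, relaxed molecules of the two sides at PBE0-D3(BJ)/def2-SVP//B3LYP-D3(BJ)/def2-SVP in the gas phase. Outside that comparison, ωB97M-V/def2-TZVP, which benchmarks usually find more accurate, gives this step a reaction energy of -46.0 kcal/mol on the same geometries. ωB97M-V/def2-TZVP also gives this step a barrier of 19.7 kcal/mol, though it may overshoot there.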